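Beside the moving bond of `c1nc2n(c(CC)[n:7][c:4]2[c:8]([cH:9]1)-[c:3]1[cH:6]cc(OC)c[c:5]1[C:2](F)(F)F)[C@@H](CCC)C`, case A, a six-membered ring fused to a five-membered ring meets a benzene ring. Around C8-C3 of case A, C4 belongs to a fused ring, C9 bears a hydrogen, C5 bears a trifluoromethyl group and C6 bears a hydrogen. OrbMol v2 (a neural network potential) provided both geometries and energies. In `FC(F)(c1c[c:16]([c:13](-[c:12]2[c:14](/[CH:10]=N/NC[C@H]3C[C@H](CNC3)C(=O)O)sc[cH:11]2)[cH:15]c1)C(F)(F)F)F`, case B, a thiophene ring meets a benzene ring. Around C12-C13 of case B, C14 bears an alkene or imine carbon, C11 bears a hydrogen, C16 bears a trifluoromethyl group and C15 bears a hydrogen. The benzene sides read alike: each has the same pair of flanking groups, and each has a further substituent opposite the moving bond, a methoxy group opposite C3 and a second trifluoromethyl group opposite C13. The partner sides differ, in ring size and in their flanks: case A presents a ring-fusion atom bonded to N7, whereas case B presents a carbon carrying a chain through the atom that holds H10. In each the step is a biaryl-type turn through the plane. As the rings turn into one plane, each flank meets a flank of the opposite ring.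

At the top C4 of case A faces C6 and C9 faces C5. Where C4 of case A passes C6, N7···H6 closes to 1.99 Å at the top. At the top the twist about C8-C3 of case A comes to 0°; it is about 60° at the outset and about 60° at the finish. C5-C2 of case A turns as well on the way.

At the top C14 of case B faces C15 and C11 faces C16. Where C14 of case B passes C15, H10···H15 closes to 1.95 Å at the top. The angle between the two ring planes of case B moves from about 75° through 4° at the top to about 75°. A single transition state was found for each molecule, and more may exist. Every bond survives each path, and the two ends are drawn alike. The potential mimics ωB97M-V with def2-TZVPD. With the geometry read, the energies follow along each path. Counting starts at the starting form, with gas-phase electronic energy. Case A crosses a saddle point 8.3 kcal/mol above the start for case A, and the path of case B holds a 15.9 kcal/mol barrier for case B. Each barrier comes from one starting conformer only. The end of case A lies at 0.1 kcal/mol against the start, which counts as level, and end minus start of case B is 0.8 kcal/mol, too little to call one the lower. Case A passes over a barrier 7.6 kcal/mol lower than that of case B. Away from the moving bonds, case A carries an ethyl group and a branched chain on its five-membered ring, and the chain of case B runs through a nitrogen-nitrogen link to a piperidine ring bearing a carboxylic acid. These molecules differ in more than the groups beside the axis.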